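`C1C[C:3]([CH3:1])=[C:4]([C:8](C2CC2)=[O:7])C1>>C1C[C:3](=[CH2:1])/[C:4](=[C:8](/C2CC2)[OH:7])C1`

`c1cc([C:8]([C:4]2=[C:3]([CH3:1])CCC2)=[O:7])ccn1>>c1cc(/[C:8](=[C:4]2\CCC[C:3]2=[CH2:1])[OH:7])ccn1`

As drawn, from left to right, either reaction is a [1,5] sigmatropic shift of hydrogen from a methyl group, cis to the carbonyl group, to the oxygen of an enone or enal, giving a dienol.

What stays the same in the cyclopropyl member and the 4-pyridyl member is a cyclopentene ring whose two alkene carbons bear one substituent each: a methyl group on one, a ketone carbonyl group on the other. The methyl carbon C1 is attached to C3, C3 is double-bonded to C4, C4 carries the carbonyl carbon C8, and C8 is double-bonded to O7. H1 is a hydrogen of the methyl group. In both reactions the H1-O7 bond forms and the H1-C1 bond breaks. Along the chain of atoms between them, C1-C3 rises to a double bond, C3-C4 drops to a single bond, C4-C8 rises to a double bond and C8-O7 drops to a single bond. The one group that is changed is the substituent on C8: a cyclopropyl ring in the cyclopropyl member, a pyridine ring bonded through the carbon opposite its nitrogen in the 4-pyridyl member. It sits directly on C8, an atom whose bonds to C4 and O7 both change. Each product is a dienol: C1 is a methylene end on C3, C4 is double-bonded to C8, and O7 carries the former H1 as a hydroxyl group.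

The level and the medium stay the same throughout: B3LYP-D3(BJ)/def2-SVP, in the gas phase; a gap is called only where it is larger than 1.0 kcal/mol; both members' barriers are counted from the reactant at its lowest located minimum; each structure is optimised at B3LYP-D3(BJ)/def2-SVP, and the harmonic frequencies are computed on it at the same level; to get the zero-point-corrected energy, the harmonic vibrations' zero-point energy is added to the electronic energy.

In electronic energy one finds a barrier of 29.6 kcal/mol for the cyclopropyl member and of 28.1 kcal/mol for the 4-pyridyl member, a gap of 1.5 kcal/mol with the 4-pyridyl member as the lower.

In the zero-point-corrected energy the calculation gives 26.9 kcal/mol for the cyclopropyl member and 25.4 kcal/mol for the 4-pyridyl member; the gap is 1.5 kcal/mol, and the lower barrier is the 4-pyridyl member's.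

The barriers move by -2.7 kcal/mol for the cyclopropyl member and by -2.7 kcal/mol for the 4-pyridyl member between electronic energy and the zero-point-corrected energy: taken as the 4-pyridyl member's barrier less the cyclopropyl member's, the gap is -1.5 kcal/mol before the change and after, the same to the tenth.

For the 199 pairs counted in this class, which 138 reactions make up, a barrier's move has a median size of 2.7 kcal/mol, a gap's move one of 0.1 kcal/mol, and eight of ten gaps move by no more than 0.1 kcal/mol; 77 of the pairs have a gap that is called in electronic energy: in the zero-point-corrected energy the order is kept in 73 of these, turned round in none and too close to call in 4; this pair is among those counted.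

Should a further pair of this class come up, take the gap in electronic energy as the estimate of the gap in the zero-point-corrected energy, usually to within 0.1 kcal/mol; a barrier by itself moves by 2.7 kcal/mol in the median, at least twice as far as a gap (0.1 kcal/mol); none of these numbers says how accurate the harmonic treatment is.

For this pair the gap's move is 0.0 kcal/mol: within the 0.1 kcal/mol that covers eight cases of ten; the 4-pyridyl member has the lower barrier in electronic energy and in the zero-point-corrected energy alike: the order holds.

How often such an estimate holds was counted on some computed cases of the class; for further cases it may hold less often.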